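The bonds of this step change in one ring, and the reaction as drawn holds that ring on its left side: `O=[S@@:7]1[CH2:6][C:3](C(F)F)=[CH:4][CH2:9][O:1]1>>O=[S:7]=[O:1].FC(F)[C:3](=[CH2:6])[CH:4]=[CH2:9]`.

As drawn, from left to right, this step is a retro-hetero-Diels-Alder loss of sulfur dioxide from a sultine to a diene.

What is the ring? In the sultine `O=[S@@:7]1[CH2:6][C:3](C(F)F)=[CH:4][CH2:9][O:1]1` it has six members: S7, C6, C3, C4, C9 and O1, with O1 bonded back to S7. Four members are carbon, one is sulfur and one is oxygen. C3-C4 is the double bond of the ring as drawn, and C6 and C9 are methylene carbons. S7 is drawn with a defined configuration and carries a further oxygen, double-bonded, outside the ring.

What comes out of it? The right side shows sulfur dioxide `O=[S:7]=[O:1]` and the diene `[CH2:9]=[CH:4][C:3](=[CH2:6])C(F)F`. The sulfur dioxide is made of S7, O1 and the oxygen outside the ring. The diene keeps the four ring carbons as an open chain: C6, C3, C4, C9.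

Which bonds break? C6-S7 breaks and C9-O1 breaks. These two bonds open the ring, and S7 and O1 stay bonded to each other in the small product. The drawing shows no new link between atoms that were apart in the sultine.

What becomes of the bonds that remain? C6-C3 rises to a double bond. C4-C9 rises to a double bond. C3-C4 drops to a single bond. O1-S7 rises to a double bond.

What does the step bear at its reacting atoms? C3 carries the difluoromethyl group, a carbon with two fluorines and one hydrogen. That group stays on C3 in the diene. C4 carries one hydrogen, and C6 and C9 carry two hydrogens each. C6 is therefore bonded to the substituted carbon of the chain, and C9 to the carbon with the hydrogen. The carbon-sulfur bond that breaks stands on the side of the group, and the carbon-oxygen bond that breaks stands on the other side.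

What lies between the two ends? At the saddle point the reacting atoms form a ring of six atoms, and the shape is endo. A path runs from that saddle point down to the sultine at one end and to the two products at the other. How far along that path does the saddle point lie?

Counted from the minimum at the reactant end of the path, the energies are electronic, at B3LYP-D3(BJ)/def2-SVP in the gas phase; how far a bond has come is measured by the share made of its change in Wiberg bond order from end to end of the path. 21.2 kcal/mol is the barrier, +10.1 kcal/mol the reaction energy. The saddle point has C6-S7 at 2.26 Å (bond order 0.41) and C9-O1 at 1.99 Å (bond order 0.39). 57%: so far, on the mean, the two breaking bonds have come at the saddle point; over 276 steps of the class, computed alike, the median is 55%, and the middle eight tenths run from 53% to 57%: this step lies at the upper edge of that span, within a point of its end. Of these steps the half with a reaction energy of +7.3 kcal/mol or under has its saddle points at a median of 54%, the other half at 56%: in this class the bonds have come less far at the saddle points of the less uphill steps; this step is of the more uphill half. Three classes computed alike, in the order of their median reaction energies, each with that median and with the median of how far the bonds have come at its saddle points: a diimide reduction of an alkyne, 76 steps: -89.2 kcal/mol, 16%; a 4 pi electrocyclic ring closure of a pentadienyl cation, 185 steps: -20.9 kcal/mol, 29%; this step's class, 276 steps: +7.3 kcal/mol, 55%. Within 2 points of the median of this step's class: there lie eight of ten or more of its steps, and so much a next step of the class has to allow for; less far the less uphill that next step is.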